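In `COC(=O)[C:8]1=[CH:3][C@H:2]2C[C@@H](C(F)(F)C(F)(F)F)[C@@H:7]1[O:4][C:5]2=O>>COC(=O)[C:8]1=[CH:7][C@H](C(F)(F)C(F)(F)F)C[CH:2]=[CH:3]1.O=[C:5]=[O:4]` no new link between atoms has to be made, and the two bonds to break are C2-C5 and C7-O4. The starting material is a lactone built on a ring of six carbons. Going round that ring, C8 is double-bonded to C3, C3 is joined to C2, C2 to a methylene carbon, that carbon to a ring carbon bearing a pentafluoroethyl group, that one to C7, and C7 back to C8. Across this ring runs the lactone link: C2 carries the carbonyl carbon C5, C5 carries the ring oxygen O4, and O4 sits on C7. C8 bears the methyl ester group. As the lactone link comes away, O4-C5 rises to a double bond, and C5 leaves with its two oxygens as carbon dioxide. In the ring, C2-C3 rises to a double bond, C8-C7 rises to a double bond, and C3-C8 drops to a single bond. The other product is a cyclohexadiene ester, a six-carbon ring with two double bonds, in which C2 and C7 each now bear one hydrogen and a ring double bond.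

The numbers of 57 reactions of our own computing, each, as drawn, a retro-Diels-Alder loss of carbon dioxide from the bicyclic adduct of a 2-pyrone and an alkene, stand together on a card (a summary in numbers, counted over reactions of one class) of this reaction's class; all of them start from the adduct of 2-pyrone, methyl 2-pyrone-3-carboxylate or methyl 2-pyrone-5-carboxylate, and a monosubstituted alkene. A barrier counts from the minimum at the reactant end of the path; all energies are electronic, at ωB97M-V/def2-TZVP//B3LYP-D3(BJ)/def2-SVP in the gas phase. With 38.5 kcal/mol as their median, eight of ten of the card's barriers fall between 35.9 kcal/mol and 39.8 kcal/mol. For a member left out, the estimate by the others' median lies 1.1 kcal/mol from its calculated barrier on the mean; it comes within two kcal/mol for 81% of the members. The card's estimate for this reaction, made without it, comes to 38.4 kcal/mol. This reaction's own calculation finds a barrier of 39.0 kcal/mol. Among the card's barriers this one lies inside the span that holds eight of ten. Estimate and calculation lie 0.6 kcal/mol apart, the estimate too low; on the mean the card errs by 1.1 kcal/mol, so this miss is the smaller. At the saddle point, C2-C5 spans 1.79 Å to 1.84 Å over the card's middle eight tenths, is estimated at 1.83 Å and calculated at 1.83 Å; C7-O4 spans 2.12 Å to 2.19 Å over the card's middle eight tenths, is estimated at 2.14 Å and calculated at 2.13 Å.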